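Note to self: read the drawing slowly. `Nc1c2ncn(Cc3c(N(C)C[C@H]4[N:7](CCC4)C)nc4c(c3)cccc4C)c2ncn1.[CH3:4][Br:2]>>c1nc2c(N)ncnc2n1Cc1c(nc2c(C)cccc2c1)N(C[C@H]1[N+:7](C)([CH3:4])CCC1)C.[Br-:2]` On the left, N7 is a ring nitrogen in a saturated five-membered ring, and it carries a methyl group. The ring carbon next to N7 bears a methylene group, and that methylene links to a second nitrogen with its own methyl group. C4 carries three hydrogens and Br2, and those are its only neighbours. On the right, N7 has four carbon neighbours and a formal positive charge, and bromide stands alone.

As drawn, the step is an SN2 attack on an alkyl halide by a tertiary amine.

Two bonds are involved: N7-C4 forms and C4-Br2 breaks. What do the two lengths look like at the transition state? The saddle point shows an N7-C4 distance of 1.99 Å and C4-Br2 at 2.43 Å at the saddle point. For scale, the calculation finds a C4-Br2 separation of 1.94 Å at the start of the path and N7-C4 measuring 1.50 Å at the product end.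

Are N7, C4 and Br2 in a line there? The optimised structure shows an angle N7-C4-Br2 of 178° in the transition structure.

How far has each bond changed? For this, note that bond orders (Wiberg) and charges were computed with GFN2-xTB. The saddle point has N7-C4 with a bond order of 0.35 in the transition structure and C4-Br2 with a bond order of 0.60.

Which partner gives charge, and which receives it? Here the substrate has given up charge at the saddle point, and the bromomethane has taken up charge at the saddle point.

Last question for these notes: how high is this step?

Both geometries and energies were produced by a neural network potential, OrbMol v2.

Now the height; numbers mean gas-phase free energy (298 K and 1 atm, low modes after Grimme), counted from the partners' complex, unless noted.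

The calculation arrives at a barrier of 25.6 kcal/mol. The barrier rests on one initial conformer. The potential was fitted to ωB97M-V in def2-TZVPD.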